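Note to self, one step, read off the drawing: `C=[C:2](C)[C:1](=O)[O:5][CH:4]=O>>C=[C:2](C)[CH:4]=O.O=[C:1]=[O:5]`. C2 is an alkene carbon, carrying a methyl group and a methylene end, and it is bonded to C1, the carbonyl carbon of the acyl part. O5 bridges C1 and C4, and C4 is a formyl carbon with its hydrogen and its own carbonyl oxygen. On the left side the chain runs C2, C1, O5, C4, with no bond between C2 and C4. On the right side C4 is bonded to C2 as the formyl group of an aldehyde, and C1 and O5 end up in carbon dioxide.

Bond by bond: C2-C4 forms, C1-C2 breaks, C4-O5 breaks, and C1-O5 rises to a double bond. One bond is made and two are lost in the same step. At the saddle point the reacting atoms C1, C2, C4 and O5 form a ring of four atoms.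

The saddle point and the minima on both sides were optimised at B3LYP-D3(BJ)/def2-SVP, the geometry's own level. B3LYP/def2-SVP and M06-2X/def2-TZVP are single points on those geometries. Still open: what does going to each of the other levels do to the barrier? How high is the barrier at each level? What reaction energy comes out at each? Convention for these notes: the level is B3LYP-D3(BJ)/def2-SVP in the gas phase and the energies are given in electronic energy, unless something else is named; a barrier is counted from the minimum at the reactant end of the path.

Shifts come ahead of the barriers themselves. Start with the dispersion term. For this saddle point, at B3LYP-D3(BJ)/def2-SVP, in electronic energy, the D3(BJ) dispersion term lowers the barrier, counted from the minimum at the reactant end of the path, by 1.6 kcal/mol. Next comes M06-2X/def2-TZVP, where functional and basis set both change. Set against B3LYP-D3(BJ)/def2-SVP, M06-2X/def2-TZVP//B3LYP-D3(BJ)/def2-SVP raises the barrier, counted from the minimum at the reactant end of the path, by 5.5 kcal/mol, both in electronic energy in the gas phase.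

Now the barriers themselves, in the same order of levels. In the calculation, on the geometries optimised at B3LYP-D3(BJ)/def2-SVP, the saddle point's and those of the minima on both sides, the barrier in electronic energy above the minimum at the reactant end of the path in the gas phase comes to 58.4 kcal/mol at B3LYP-D3(BJ)/def2-SVP, 60.0 kcal/mol at B3LYP/def2-SVP and 64.0 kcal/mol at M06-2X/def2-TZVP.

Now the reaction energies, same order again. The calculation gives the step a reaction energy of -10.4 kcal/mol in electronic energy between the minima at the two ends of the path at B3LYP-D3(BJ)/def2-SVP in the gas phase. Next stands a reaction energy of -10.2 kcal/mol in electronic energy between the minima at the two ends of the path at B3LYP/def2-SVP//B3LYP-D3(BJ)/def2-SVP in the gas phase. Last comes a reaction energy of -10.2 kcal/mol in electronic energy between the minima at the two ends of the path at M06-2X/def2-TZVP//B3LYP-D3(BJ)/def2-SVP in the gas phase.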